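In `C=C[N:6](O)[CH2:8][O:7][CH:4]=C` the methylene carbon C8 is held between two heteroatoms. On one side stands N6, which also carries a hydroxyl group and a vinyl group. On the other side stands the ether oxygen O7, whose second partner is C4, the inner carbon of another vinyl group. As drawn, N6 and C4 are not bonded to each other.

The products are `[O:7]=[CH2:8]` and `C=C[N:6](O)[CH:4]=C`. Reading them against the reactant tells which bonds must change. The methylene unit leaves with its oxygen as formaldehyde, so C8-N6 breaks and C4-O7 breaks. The vinyl group that was bound to oxygen ends up on nitrogen, so N6-C4 forms. Within the departing fragment C8-O7 rises to a double bond. Two bonds break and one bond forms in the same step. At the saddle point the reacting atoms N6, C8, O7 and C4 form a ring of four atoms. The two vinyl groups and the hydroxyl group on nitrogen keep their internal connectivity throughout.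

The saddle point and the minima on both sides of it were optimised at B3LYP-D3(BJ)/def2-SVP, and every other level is a single point on those structures. Two questions remain open. How high is the barrier of this step at the level of the geometries? What does each of the other levels give for it?

The convention comes before any energy: what follows is electronic energy at B3LYP-D3(BJ)/def2-SVP in the gas phase wherever nothing else is named, with each barrier counted from the minimum at the reactant end of the path. For the extrusion of formaldehyde the calculation finds a barrier in electronic energy above the minimum at the reactant end of the path at B3LYP-D3(BJ)/def2-SVP in the gas phase that comes to 64.4 kcal/mol. With the dispersion term left out, the step has a barrier in electronic energy above the minimum at the reactant end of the path at B3LYP/def2-SVP//B3LYP-D3(BJ)/def2-SVP in the gas phase that comes to 66.3 kcal/mol. Next in the series stands a barrier in electronic energy above the minimum at the reactant end of the path at M06-2X/def2-TZVP//B3LYP-D3(BJ)/def2-SVP in the gas phase that comes to 62.3 kcal/mol. The remaining level yields a barrier in electronic energy above the minimum at the reactant end of the path at ωB97M-V/def2-TZVP//B3LYP-D3(BJ)/def2-SVP in the gas phase that comes to 60.8 kcal/mol.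

The reaction energies are taken in the same order. Between `C=COCN(O)C=C` and the product pair there is a reaction energy in electronic energy between the minima at the two ends of the path at B3LYP-D3(BJ)/def2-SVP in the gas phase that comes to 14.6 kcal/mol. The dispersion-free single points return a reaction energy in electronic energy between the minima at the two ends of the path at B3LYP/def2-SVP//B3LYP-D3(BJ)/def2-SVP in the gas phase that comes to 15.2 kcal/mol. Then comes a reaction energy in electronic energy between the minima at the two ends of the path at M06-2X/def2-TZVP//B3LYP-D3(BJ)/def2-SVP in the gas phase that comes to 16.5 kcal/mol. The series closes with a reaction energy in electronic energy between the minima at the two ends of the path at ωB97M-V/def2-TZVP//B3LYP-D3(BJ)/def2-SVP in the gas phase that comes to 15.4 kcal/mol.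

How do the barriers stand against that of the geometries' own level? As for dispersion, at B3LYP-D3(BJ)/def2-SVP, in electronic energy, the D3(BJ) dispersion term lowers the barrier, counted from the minimum at the reactant end of the path, by 1.9 kcal/mol. Going from B3LYP-D3(BJ)/def2-SVP to M06-2X/def2-TZVP//B3LYP-D3(BJ)/def2-SVP, in electronic energy in the gas phase, lowers the barrier, counted from the minimum at the reactant end of the path, by 2.1 kcal/mol. Going from B3LYP-D3(BJ)/def2-SVP to ωB97M-V/def2-TZVP//B3LYP-D3(BJ)/def2-SVP, in electronic energy in the gas phase, lowers the barrier, counted from the minimum at the reactant end of the path, by 3.7 kcal/mol.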